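In `CC(C)[C:8]#[N+:1][CH2-:3].N#CC[N:9]=[CH2:4]>>CC(C)[C:8]1=[N:1][CH2:3][N:9](CC#N)[CH2:4]1`, two bonds have to be made, C8-C4 and C3-N9, and none is broken outright. The C4-N9 double bond drops to a single bond, and the triple bond between C8 and N1 ends as a double bond. The step drawn here, read from left to right, is a 1,3-dipolar cycloaddition of a nitrile ylide to an imine. Partner A is `[CH2-:3][N+:1]#[C:8]C(C)C`, which bears N1, C3 and C8, and partner B is `[CH2:4]=[N:9]CC#N`, which bears C4 and N9.

In partner A, the isopropyl group stands on C8, and the drawing places a formal positive charge on N1 and a formal negative charge on the methylene end, C3. In partner B, C4 is the methylene end of the double bond, and the cyanomethyl group stands on N9. One new bond joins carbon to carbon, the other joins carbon to nitrogen. The product is a five-membered ring that carries both of these groups. Three questions are open. How far has each new bond come at the transition state? Where does that point lie between the partners and the ring? Which partner gives electrons to the other?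

The optimised transition state has C8-C4 at 2.22 Å and C3-N9 at 2.59 Å at the transition state. The finished ring then has C8-C4 at 1.52 Å at the product end of the path and C3-N9 at 1.48 Å. Distances alone leave the progress of each bond open, and bond orders are needed for it. The charges are IAO charges and the bond orders are of Wiberg's kind, in the IAO basis, at B3LYP-D3(BJ)/def2-SVP. C8-C4 has covered 30% of the way to its product bond order at the transition state, and C3-N9 has covered 17% of the way to its product bond order. Of the bonds already present, the saddle point shows a C4-N9 bond order of 1.66 and a C3-N1 bond order of 1.53. On average the two forming bonds stand at 24% of their change in bond order, and this is an early transition state.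

Now the direction of electron flow. Two pairings of frontier orbitals are possible, one for each direction. The gap from the HOMO of partner B to the LUMO of partner A at B3LYP-D3(BJ)/def2-SVP, 7.6 eV, is larger than the gap from the HOMO of partner A to the LUMO of partner B at B3LYP-D3(BJ)/def2-SVP, 4.4 eV. The charges on the two partners give the direction directly: partner A has given up 0.23 e of charge at the transition state, and partner B has taken up 0.23 e of charge at the transition state.

What does it cost to bend each partner into its shape at the saddle point? Energies are given in electronic energy at ωB97M-V/def2-TZVP//B3LYP-D3(BJ)/def2-SVP in the gas phase and a barrier is counted from the complex of the two partners, unless something else is named. The electronic distortion energy of partner B at B3LYP-D3(BJ)/def2-SVP in the gas phase, 6.8 kcal/mol, is smaller than that of partner A, 8.5 kcal/mol. Set against this cost, the calculation finds an electronic interaction energy of -18.9 kcal/mol between the two distorted partners at the transition state at B3LYP-D3(BJ)/def2-SVP in the gas phase.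

How high is the climb from the complex? The calculation gives a barrier of 5.1 kcal/mol at ωB97M-V/def2-TZVP//B3LYP-D3(BJ)/def2-SVP in the gas phase, in electronic energy, above the complex of the two partners. Where does the step end, once the ring is closed? The computed end of the path lies at a reaction energy of -65.8 kcal/mol at ωB97M-V/def2-TZVP//B3LYP-D3(BJ)/def2-SVP in the gas phase, in electronic energy, between the minima at the two ends of the path.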